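Let us start with what sits where on the board: `CC(C)(C)[N:1]=[N+:3]=[N-:9].C[C:2](CO)=[CH2:5]>>CC(C)(C)[N:1]1[N:3]=[N:9][CH2:5][C@@:2]1(C)CO`. N1 carries the tert-butyl group, N3 is the central nitrogen of the azide, and N9 is its terminal nitrogen. On the alkene, C2 carries a methyl group and a hydroxymethyl group, while C5 is a plain methylene end. In the drawing, N1-C2 forms and N9-C5 forms, and the product has a ring of five atoms with C2 as a quaternary carbon. As drawn, from left to right, this step is a 1,3-dipolar cycloaddition of an azide to an alkene.

Before we write any numbers, what would one guess from the drawing alone? The forecaster reasoned that an alkene with only a methyl and a hydroxymethyl group on C2 would be neither strongly donating nor strongly accepting. It judged the electronic demand to be weak on the azide side too, with its plain alkyl group. The forecaster expected the new quaternary carbon beside the tert-butyl group to push the barrier somewhat above that of a simple terminal alkene. For the overall energy, the forecaster reasoned that trading pi bonds for sigma bonds in the new ring would be clearly downhill. It expected the same quaternary carbon next to the tert-butyl nitrogen to trim that release somewhat.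

Now we agree on terms: unless something else is named, barriers are counted from the separated molecules and given in electronic energy, in the gas phase, at ωB97M-V/def2-TZVP//B3LYP-D3(BJ)/def2-SVP. On that footing, the calculation arrives at a 19.1 kcal/mol barrier at ωB97M-V/def2-TZVP//B3LYP-D3(BJ)/def2-SVP in the gas phase, in electronic energy, above the separated molecules. The blind forecast of 25.0 kcal/mol for the barrier in electronic energy above the separated molecules at ωB97M-V/def2-TZVP//B3LYP-D3(BJ)/def2-SVP in the gas phase lies 5.9 kcal/mol over the calculated value.

Let us climb through the kinds of energy. Zero-point energy is the vibrational energy that a molecule keeps even in its lowest state. With that term included, we write a 20.6 kcal/mol barrier at ωB97M-V/def2-TZVP//B3LYP-D3(BJ)/def2-SVP in the gas phase, in electronic energy with zero-point energy, above the separated molecules. The next rung is enthalpy, with a 19.8 kcal/mol barrier at ωB97M-V/def2-TZVP//B3LYP-D3(BJ)/def2-SVP in the gas phase, in enthalpy, above the separated molecules. Then we reach a 34.2 kcal/mol barrier at ωB97M-V/def2-TZVP//B3LYP-D3(BJ)/def2-SVP in the gas phase, in free energy (harmonic, 1 atm), above the separated molecules. Treating the low modes separately gives a 34.5 kcal/mol barrier at ωB97M-V/def2-TZVP//B3LYP-D3(BJ)/def2-SVP in the gas phase, in free energy (low modes after Grimme, 1 atm), above the separated molecules. Now we change the standard state, and the harmonic treatment comes to a 32.3 kcal/mol barrier at ωB97M-V/def2-TZVP//B3LYP-D3(BJ)/def2-SVP in the gas phase, in free energy (harmonic, 1 M), above the separated molecules. With the low modes treated separately, the entry is a 32.6 kcal/mol barrier at ωB97M-V/def2-TZVP//B3LYP-D3(BJ)/def2-SVP in the gas phase, in free energy (low modes after Grimme, 1 M), above the separated molecules.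

Next we keep the geometries and change the method. On the geometries optimised at B3LYP-D3(BJ)/def2-SVP, the saddle point's and those of the minima on both sides, the barrier in electronic energy above the separated molecules in the gas phase comes to 11.4 kcal/mol at B3LYP-D3(BJ)/def2-SVP, 10.1 kcal/mol at B3LYP-D3(BJ)/6-31G(d), 17.2 kcal/mol at B3LYP-D3(BJ)/def2-TZVP, 11.4 kcal/mol at PBE0-D3(BJ)/def2-SVP and 19.1 kcal/mol at ωB97M-V/def2-TZVP. We mark each entry against the level of the geometries. With B3LYP-D3(BJ)/def2-SVP as the reference, B3LYP-D3(BJ)/6-31G(d)//B3LYP-D3(BJ)/def2-SVP gives a barrier, counted from the separated molecules, that is 1.3 kcal/mol lower, in electronic energy in the gas phase. Moving along the row, with B3LYP-D3(BJ)/def2-SVP as the reference, B3LYP-D3(BJ)/def2-TZVP//B3LYP-D3(BJ)/def2-SVP gives a barrier, counted from the separated molecules, that is 5.8 kcal/mol higher, in electronic energy in the gas phase. The change of functional comes next: from B3LYP-D3(BJ)/def2-SVP to PBE0-D3(BJ)/def2-SVP//B3LYP-D3(BJ)/def2-SVP the barrier, counted from the separated molecules, moves by 0.0 kcal/mol: the two values count as about the same; both barriers are in electronic energy in the gas phase.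

Where does the step lead? The calculation ends on a reaction energy of -29.1 kcal/mol at ωB97M-V/def2-TZVP//B3LYP-D3(BJ)/def2-SVP in the gas phase, in electronic energy, between the separate, relaxed molecules of the two sides. The blind forecast of -27.0 kcal/mol for the reaction energy in electronic energy between the separate, relaxed molecules of the two sides at ωB97M-V/def2-TZVP//B3LYP-D3(BJ)/def2-SVP in the gas phase lies 2.1 kcal/mol over the calculated value. The path itself closes with a reaction energy of -21.6 kcal/mol at ωB97M-V/def2-TZVP//B3LYP-D3(BJ)/def2-SVP in the gas phase, in electronic energy, between the minima at the two ends of the path. Beside it we write a reaction energy of -15.5 kcal/mol at B3LYP-D3(BJ)/def2-SVP in the gas phase, in electronic energy, between the minima at the two ends of the path.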